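As drawn, the cyclic nitrone `C[C:2]1=[N+:1]([O-:8])CCC1` carries a methyl group on C2, and its oxygen O8 stands on N1, with C2 and N1 both in a ring of five atoms. The alkene `C/[CH:6]=[CH:4]\OC(F)(F)F` has a methyl group on C6 and a trifluoromethoxy group on C4, cis across the double bond. The reaction between them is `C[C:2]1=[N+:1]([O-:8])CCC1.C/[CH:6]=[CH:4]\OC(F)(F)F>>C[C@@:2]12CCC[N:1]1[O:8][C@@H:4](OC(F)(F)F)[C@H:6]2C`. C2-C6 and O8-C4 form, and a new ring of five atoms closes through O8, N1, C2, C6 and C4. C2-N1 drops to a single bond, and so does C6-C4. The second member uses the alkene `C/[CH:6]=[CH:4]\C(F)(F)F`, with a trifluoromethyl group on C4 and the rest of the reaction unchanged. The one change therefore sits directly on an atom that gains a bond, and both members take the exo path.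

From these structures the forecaster reasoned that the oxygen of the trifluoromethoxy group would still donate into the alkene. It reasoned that this donation should make C4 the natural site for O8 to bond. A trifluoromethyl group on C4 was expected to withdraw electron density and give a less favorable orbital match. The forecaster concluded that the trifluoromethoxy member would have the lower barrier by a clear margin.

What follows is electronic energy at ωB97M-V/def2-TZVP on geometries from B3LYP-D3(BJ)/def2-SVP in the gas phase, with each barrier counted from the separated molecules, wherever nothing else is named. On the order of the two barriers, the blind forecast that the trifluoromethoxy member would have the lower barrier does not hold: the barrier in electronic energy above the separated molecules at ωB97M-V/def2-TZVP//B3LYP-D3(BJ)/def2-SVP in the gas phase for the trifluoromethyl member, 14.5 kcal/mol, is lower than that for the trifluoromethoxy member, 15.6 kcal/mol. For the size of the difference, the blind forecast of 2.0 kcal/mol for the gap by which the trifluoromethoxy member would lie below the other, both barriers taken in electronic energy above the separated molecules at ωB97M-V/def2-TZVP//B3LYP-D3(BJ)/def2-SVP in the gas phase, came out 3.1 kcal/mol too large. Stated from one member to the other, the barrier in electronic energy above the separated molecules at ωB97M-V/def2-TZVP//B3LYP-D3(BJ)/def2-SVP in the gas phase of the trifluoromethoxy member lies 1.1 kcal/mol above that of the trifluoromethyl member. With the energies of the geometry level itself, the barrier in electronic energy above the separated molecules at B3LYP-D3(BJ)/def2-SVP in the gas phase for the trifluoromethyl member, 8.8 kcal/mol, is lower than that for the trifluoromethoxy member, 10.4 kcal/mol.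

What do the two transition states look like? Charges are IAO charges and bond orders are Wiberg bond orders in the IAO basis, at B3LYP-D3(BJ)/def2-SVP. The varied group stands on C4. The bonds to ask about are O8-C4 and then C2-C6. For these two distances, the two members are about the same in the C2-C6 distance, the O8-C4 distance and the charge on C2, all at the transition state. The position of each member along its path comes next: the transition state of the trifluoromethoxy member is early, and the transition state of the trifluoromethyl member is central.

The charges on the alkene carbons can now be set side by side. At C4, the carbon that carries the varied group, the charge on C4 at the transition state of the trifluoromethoxy member, 0.10 e, is more positive than that at the transition state of the trifluoromethyl member, -0.14 e. At C6, joined to C4 across the alkene bond, the charge on C6 at the transition state of the trifluoromethyl member, -0.17 e, is more positive than that at the transition state of the trifluoromethoxy member, -0.20 e. Where the step ends is a separate matter from the transition state. For the two complete reactions, the reaction energy in electronic energy between the separate, relaxed molecules of the two sides at ωB97M-V/def2-TZVP//B3LYP-D3(BJ)/def2-SVP in the gas phase for the trifluoromethyl member, -28.1 kcal/mol, is higher than that for the trifluoromethoxy member, -35.4 kcal/mol.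

O8 is the atom that closes onto C4. At O8, the charge on O8 at the transition state of the trifluoromethyl member, -0.40 e, is more positive than that at the transition state of the trifluoromethoxy member, -0.44 e. Does the charge on O8 at the transition state go along with the barrier in this pair?

In this pair the lower barrier in electronic energy above the separated molecules at ωB97M-V/def2-TZVP//B3LYP-D3(BJ)/def2-SVP in the gas phase goes with the less negative charge on O8 at the transition state.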